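The trifluoromethyl member: `CO[C:5]1=[CH:8][C:3](=O)[C@@H:7]1C(F)(F)F>>CO/[C:5]([CH:8]=[C:3]=O)=[CH:7]/C(F)(F)F`. The cyanomethyl member: `CO[C:5]1=[CH:8][C:3](=O)[C@@H:7]1CC#N>>CO/[C:5]([CH:8]=[C:3]=O)=[CH:7]/CC#N`. Read from left to right, both reactions drawn here are of one class: each is an electrocyclic ring opening of a cyclobutenone to a vinylketene.

Same in both reactions: the ring skeleton, the methoxy group and the bond changes. Each reactant has a four-membered carbon ring. Going round it: C3 carries the carbonyl oxygen, C8 carries one hydrogen, C5 carries the methoxy group, and C7 is the saturated stereocentre, bonded to both C3 and C5. The ring's double bond is C8-C5.

One bond breaks, C3-C7, and that opens the ring. Note the rest as drawn: C3-C8 rises to a double bond. C5-C7 rises to a double bond. C8-C5 drops to a single bond.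

The one change from member to member is the group on C7: a trifluoromethyl group in the trifluoromethyl member, a cyanomethyl group (a methylene carrying a cyano group) in the cyanomethyl member. So the varied group sits directly on a reacting atom, the carbon cut away from C3. Its other substituent is a hydrogen.

Each product is an open chain. The ketene end is C3 and C8, with the oxygen on C3. The alkene end is C5 and C7, with the methoxy group on C5 and the varied group on C7.

Which barrier is the lower is said only for gaps over 1.0 kcal/mol; electronic energy and the level B3LYP-D3(BJ)/def2-SVP hold for every barrier here; both media are asked on one set of geometries, optimised in the gas phase; a barrier means, for both members, the height above the reactant at its lowest located minimum. The trifluoromethyl member comes to a barrier of 23.8 kcal/mol in the gas phase, the cyanomethyl member to one of 27.2 kcal/mol, a gap of 3.4 kcal/mol with the trifluoromethyl member as the lower. In a conductor-like polarizable continuum model of acetonitrile the barrier is 25.2 kcal/mol for the trifluoromethyl member and 29.8 kcal/mol for the cyanomethyl member; between the two lies a gap of 4.6 kcal/mol, the trifluoromethyl member being the lower. The trifluoromethyl member's barrier moves by +1.4 kcal/mol from the gas phase to the conductor-like model of acetonitrile, the cyanomethyl member's by +2.6 kcal/mol; with its sign, as the cyanomethyl member's barrier less the trifluoromethyl member's, the gap reads +3.4 kcal/mol and then +4.6 kcal/mol: a move of 1.2 kcal/mol. Over 350 counted pairs, made of 307 reactions of this class, 1.4 kcal/mol is the median size of a barrier's move and 0.4 kcal/mol that of a gap's; eight of ten gaps move by 0.7 kcal/mol or less; of the 237 pairs whose gap is called in the gas phase, the order is kept in the conductor-like model of acetonitrile by 213, turned round by none and too close to call for 24; this pair is one of those counted. With a further pair of the class in view, the gap in the gas phase carries over to the conductor-like model of acetonitrile as it is, within 0.7 kcal/mol in eight cases of ten; a barrier by itself moves by 1.4 kcal/mol in the median, at least twice as far as a gap (0.4 kcal/mol); none of these numbers says how accurate the continuum model is. For this pair the gap's move is 1.2 kcal/mol: beyond the 0.7 kcal/mol of eight in ten; the trifluoromethyl member has the lower barrier in the gas phase and in the conductor-like model of acetonitrile alike: the order holds.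

How often such an estimate holds was counted on some computed cases of the class; for further cases it may hold less often.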